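`CO[Si:9]C.Brc1ccc([SiH3:6])cc1`

How does Si9 come to hold both Si6 and H6, and what does the path look like on the way there?

Let us start with the bonds that have to be made and broken in `CO[Si:9]C.Brc1ccc([SiH3:6])cc1>>CO[Si@H:9](C)[SiH2:6]c1ccc(Br)cc1`: Si9-Si6 forms, Si9-H6 forms, Si6-H6 breaks. Those three bonds are all that changes, and every other bond in the drawing stands on both sides. Read the left side atom by atom. Si9 carries a methoxy group and a methyl group, and those two are its only substituents. Si6 carries the bromophenyl ring and three hydrogens, and H6 is one of the three. Now read the right side. Si9 carries four substituents: the methoxy group, the methyl group, Si6 and the former H6. Si6 carries the bromophenyl ring, two hydrogens and Si9. So H6 has changed its partner from Si6 to Si9, while Si9 has also taken on Si6 itself. As drawn, from left to right, this step is an insertion of a silylene into the Si-H bond of a hydrosilane.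

Two conventions come in now, one for energies and one for bonds. Here the level is B3LYP-D3(BJ)/def2-SVP in the gas phase, energies are told in electronic energy and a barrier is measured from the complex of the two partners, save where something else is named. The charges are IAO charges and the bond orders are of Wiberg's kind, in the IAO basis.

With that in hand, we can walk along the path from the reactant end. Along the path the bonds change in one stage. Keep your eye on three distances: Si9 to Si6, Si9 to H6, and Si6 to H6, the bond that breaks. The point at 2% of the stretch of the path in which the bonds change has an electronic energy at B3LYP-D3(BJ)/def2-SVP in the gas phase of 2.4 kcal/mol above the complex of the two partners, with 3.23 Å for Si9-Si6 (bond order 0.09), 2.41 Å for Si9-H6 (0.07), 1.50 Å for Si6-H6 (0.87).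

Now we come to the transition state. Where does it lie along the stretch? 73% of the stretch of the path in which the bonds change lies before the transition state. And is that transition state early, central or late? Early or late is judged here by the bond orders: on average the three forming and breaking bonds have come 59% of their way at the transition state (early under 40%, late over 60%), which makes it central; the place on the way, in per cent of the stretch, is a second measure. How high does it stand? The calculation gives a barrier of 12.2 kcal/mol in electronic energy above the complex of the two partners at B3LYP-D3(BJ)/def2-SVP in the gas phase. Beside it stands a barrier of 10.9 kcal/mol in electronic energy above the complex of the two partners at ωB97M-V/def2-TZVP//B3LYP-D3(BJ)/def2-SVP in the gas phase.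

Now look again at the same three distances, Si9 to Si6, Si9 to H6 and Si6 to H6, on the other side of the transition state. The point at 99% of the stretch of the path in which the bonds change has an electronic energy at B3LYP-D3(BJ)/def2-SVP in the gas phase of 0.8 kcal/mol above the complex of the two partners, with 2.30 Å for Si9-Si6 (bond order 0.92), 1.56 Å for Si9-H6 (0.80), 2.25 Å for Si6-H6 (0.07). At 99% of that stretch the path is not yet at its end: the energy there lies 35.5 kcal/mol above the minimum at the product end of the path. The step as drawn has a -34.7 kcal/mol reaction energy in electronic energy between the minima at the two ends of the path at B3LYP-D3(BJ)/def2-SVP in the gas phase.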